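`[CH2:7]=[O+:9][O-:3].C=CC(=O)[CH:5]=[CH2:1]`

C7-C1, O3-C5, C7-O9 and C1-C5 are the bonds to watch in `[CH2:7]=[O+:9][O-:3].C=CC(=O)[CH:5]=[CH2:1]>>C=CC(=O)[C@H:5]1[O:3][O:9][CH2:7][CH2:1]1`. The step drawn here, read from left to right, is a 1,3-dipolar cycloaddition of a carbonyl oxide to an alkene.

Which of these are made, and which are given up? C7-C1 and O3-C5 are new on the product side. C7-O9 drops to a single bond, and C1-C5 drops to a single bond.

What are the molecules on each side? On the left stands the carbonyl oxide, with C7 a methylene carbon double-bonded to O9, and O3 singly bonded to O9; O9 carries the positive formal charge and O3 the negative one. Its partner is a ketone with a vinyl group on each side of the carbonyl carbon. The product is uncharged and holds a five-membered ring of three carbons and two adjacent oxygens.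

What sits at the reacting atoms? In the product, C5 bears one hydrogen and an acryloyl group and is a stereocentre, while C7 and C1 are methylene groups.

All energies are electronic energies in the gas phase; a reaction energy is the difference between the separate, relaxed molecules of the two sides; both levels are run on one set of geometries, from B3LYP-D3(BJ)/def2-SVP. This step's reaction energy reads -63.4 kcal/mol at B3LYP/def2-SVP and -67.8 kcal/mol at B3LYP-D3(BJ)/def2-SVP, a shift of -4.4 kcal/mol. In this class, with 241 steps counted, the same change of level shifts the reaction energy by -5.2 kcal/mol in the median, by -6.5 kcal/mol to -4.5 kcal/mol in eight of ten; this step is among those counted and lies over that span. As to a further step of the class, take 5.2 kcal/mol off its reaction energy at B3LYP/def2-SVP to estimate the one at B3LYP-D3(BJ)/def2-SVP, usually to within 1.3 kcal/mol (how far the span above reaches from its median); the margin is on the shift between the two levels alone, not on how accurate either level is. This step by the rule: -63.4 kcal/mol less 5.2 kcal/mol comes to -68.6 kcal/mol; the value computed at B3LYP-D3(BJ)/def2-SVP is -67.8 kcal/mol, a gap of 0.8 kcal/mol, inside the margin; since the margin is the span's longer side, a step beyond the end nearer the median can still lie inside it.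

How often such an estimate holds was counted on some computed cases of the class; for further cases it may hold less often.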